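The bonds to be made and broken in `O=[C:1]([CH:2]=[N+:8]=[N-:7])[CH2:3]Cc1ccc(C(F)(F)F)cc1>>[N:7]#[N:8].O=[C:1]=[CH:2][CH2:3]Cc1ccc(C(F)(F)F)cc1` are three: C3-C2 forms, C3-C1 breaks and C2-N8 breaks. In the reactant `[N-:7]=[N+:8]=[CH:2][C:1](=O)[CH2:3]Cc1ccc(C(F)(F)F)cc1`, C1 is the carbonyl carbon and has three neighbours: the oxygen, C2 and C3. C2 carries one hydrogen and the diazo group, in which N8 bears a formal positive charge and N7 a formal negative one. C3 is a methylene carbon, joined on its other side to a second methylene group and through it to a six-membered carbon ring that carries the trifluoromethyl group para to the chain. The two nitrogens depart as `[N:7]#[N:8]`, and N8-N7, drawn as a double bond in the reactant, is a triple bond in that product. C3 stays in the organic fragment: it shifts its attachment from C1 to the neighbouring C2, taking the second methylene group and the ring with it. The hydrogen on C2 stays where it is, and in `O=[C:1]=[CH:2][CH2:3]Cc1ccc(C(F)(F)F)cc1` C2 is bonded to that hydrogen, to C1 and to C3. C1 has two neighbours there, the oxygen and C2. C1-C2, a single bond in the reactant, rises to a double bond, and the product is a ketene. The carbon-oxygen bond at C1 is drawn double on both sides. Both products are neutral as drawn, with no formal charges. The trifluoromethyl group and the six-membered ring are drawn alike on both sides, and none of their bonds stands among those that change. The skeleton is reconnected: the chain that ran C2, C1, C3 in the reactant runs C1, C2, C3 in the ketene.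

Each number in a solvent rests on single points at the gas-phase geometries, in electronic energy at B3LYP-D3(BJ)/def2-SVP, and is set against the gas phase; the barrier is counted from the minimum at the reactant end of the path; up to 0.5 kcal/mol counts as about the same. The calculation finds a barrier of 43.6 kcal/mol in the gas phase for this step. In the conductor-like model acetonitrile lowers the barrier by 0.6 kcal/mol and toluene lowers it by 0.4 kcal/mol: the second counts as about the same as in the gas phase. In SMD acetonitrile raises the barrier by 0.2 kcal/mol and toluene raises it by 0.8 kcal/mol: the first counts as about the same as in the gas phase. Between the conductor-like model and SMD the barrier differs most for toluene: by 1.2 kcal/mol, SMD's being the higher. The charges are IAO charges. The labelled atoms are, as drawn, the carbonyl carbon C1, the diazo carbon C2, the methylene carbon C3 and the two nitrogens N8 and N7, and the bonds that change at them are C3-C2, C3-C1, C2-N8, C1-C2 and N8-N7. At the transition state the labelled atoms bear 0.34 e less charge, signs aside, than at the reactant end of the path. In every 100 steps computed alike whose labelled atoms bear over 0.10 e less charge, signs aside, at the transition state, acetonitrile in the conductor-like model lowers the barrier in 31, raises it in 34 and leaves it about the same in 35: this step belongs to the 31 with the lower barrier; in SMD acetonitrile leaves this step's barrier about the same. B3LYP-D3(BJ)/def2-SVP puts this step's gas-phase barrier too high: on the same geometries ωB97M-V/def2-TZVP gives 33.1 kcal/mol.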